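A methyl group and a cyano group sit on one end of a carbon-carbon double bond, and a methyl group and a formyl group sit on the other: `C/[C:1]([C:2]#N)=[C:7](\C)[CH:4]=O>>C[C:1]#[C:7]C.N#[C:2][CH:4]=O`. The steps of its class are taken from two public data sets and computed anew: those in which the same pattern of bonds between the same elements forms, breaks and changes in order.

In the reactant, C1 and C7 are the two alkene carbons, and neither bears a hydrogen. C1 carries its methyl group and C2, the carbon of the cyano group, whose triple bond to nitrogen stands outside the bonds that change. C7 carries its methyl group and C4, the carbon of the formyl group, which bears one hydrogen and a double bond to oxygen. The two methyl groups are drawn on the same side of the double bond. The cyano and formyl groups share the other side. C2 and C4 have no bond to each other in the reactant: C1 and C7 lie between them.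

The step splits the one reactant into two molecules. C7-C4 breaks, C1-C2 breaks and C4-C2 forms in the same step. The cyano and formyl groups leave as one new molecule, `N#[C:2][CH:4]=O`, formyl cyanide, in which C4 keeps its hydrogen and its oxygen and now bears C2, which keeps its nitrogen. C7-C1 rises to a triple bond, and the other product is `C[C:1]#[C:7]C`, an alkyne with one methyl group on each of C1 and C7. At the saddle point the reacting atoms C1, C2, C4 and C7 form a ring of four atoms.

On geometries from B3LYP-D3(BJ)/def2-SVP throughout: electronic energies in the gas phase, with barriers from the minimum at the reactant end of the path. At B3LYP/def2-SVP this step's barrier is 93.2 kcal/mol, at B3LYP-D3(BJ)/def2-SVP 93.7 kcal/mol: a move by +0.5 kcal/mol. For that change the class's median is -0.1 kcal/mol over 64 steps computed alike; eight of ten lie between -0.8 kcal/mol and +0.5 kcal/mol; this step lies at the upper edge of that span. The class's median move, -0.1 kcal/mol, is small: what counts on a next step of this class computed alike is the allowance: the barrier at B3LYP/def2-SVP with the median added came within 0.7 kcal/mol of the barrier at B3LYP-D3(BJ)/def2-SVP in eight of ten or more of these steps. For this step too the sum came within the allowance: 93.1 kcal/mol, 0.6 kcal/mol from its barrier at B3LYP-D3(BJ)/def2-SVP; taken as it is, the barrier at B3LYP/def2-SVP misses that at B3LYP-D3(BJ)/def2-SVP by 0.5 kcal/mol; this step is itself among the 64 steps counted.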